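Question: what happens at the reacting atoms in the step `C/N=C1/C[O:8][CH2:9][O:7]1>>C/N=C1/C[O+:8]=[C-:9][O:7]1.[H][H]`, how is its barrier corrected, and what margin belongs to a further step of its kind?

Answer: the reacting carbon C9 is a methylene carbon that bears H9a and H9b and stands between two ring oxygens, O7 and O8. In this step a hydrogen-hydrogen bond forms, two carbon-hydrogen bonds break and a carbon-oxygen single bond becomes a double bond; the steps of its class, steps that start from one molecule, taken from two public data sets and computed anew, all share this pattern of bonds between the same elements. Of a structure only the changing bonds, and which of them have an atom in common, decide on membership; 8 non-hydrogen atoms is the largest member's size.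

The reactant is one neutral molecule. Its ring has five atoms: C9, O7, a carbon bearing an exocyclic carbon-nitrogen double bond with a methyl group on the nitrogen, a methylene carbon, and O8. O7 is attached to the imine carbon and O8 to the ring methylene carbon. C9-H9a and C9-H9b break and H9b-H9a forms in the same step, and the two hydrogens make up the second product, a molecule of hydrogen. At the saddle point C9, H9a and H9b form a three-membered ring of reacting atoms, and O7 and O8 lie outside it. O8-C9 rises to a double bond. In the ring product C9 bears no hydrogen and a formal negative charge, and O8 bears a formal positive charge.

B3LYP-D3(BJ)/def2-SVP for energies, geometries and harmonic frequencies alike, an ideal gas at 298.15 K and 1 atm; in this class one molecule passes through the saddle point, and barriers count from the minimum at the reactant end of the path. To the electronic barrier are added the changes in zero-point energy and thermal enthalpy and the entropy term, which is minus the temperature times the change in entropy. For this step the calculation gives 82.1 kcal/mol in electronic energy and 76.0 kcal/mol in free energy: its correction is -6.1 kcal/mol. In the 64 steps counted for this class the median correction is -6.5 kcal/mol, four in five from -7.2 kcal/mol to -6.1 kcal/mol; this step's correction lies at the upper end of that range. Taking 6.5 kcal/mol off the electronic barrier of each of these steps gave the one in free energy to within 0.7 kcal/mol in at least four cases in five: the margin to keep. Here: 75.6 kcal/mol with the median correction, 76.0 kcal/mol by the calculation: 0.4 kcal/mol apart, inside the margin.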